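`[CH2:5]=[O+:3][O-:1].CN(C)C(=O)[CH:4]=[CH2:9]>>CN(C)C(=O)[C@H:4]1[O:1][O:3][CH2:5][CH2:9]1`

`[CH2:5]=[O+:3][O-:1].Brc1ccc([CH:4]=[CH2:9])cc1>>Brc1ccc([C@H:4]2[O:1][O:3][CH2:5][CH2:9]2)cc1`

The two reactions shown share their class: either one, taken from left to right as drawn, is a 1,3-dipolar cycloaddition of a carbonyl oxide to an alkene.

The single change between the two reactions is the group on C4: the dimethylcarbamoyl member carries a dimethylcarbamoyl group at that atom, the 4-bromophenyl member a 4-bromophenyl group. The left-hand side of each reaction holds two molecules. One, in both members, is the carbonyl oxide, whose chain runs from the methylene carbon C5 through O3, drawn with a positive formal charge, to O1, drawn with a negative one; C5 and O3 are joined by a double bond. The other is the alkene, with a double bond between C4 and the terminal methylene carbon C9. The right-hand side of each reaction holds one molecule, a saturated five-membered ring with two adjacent oxygen atoms and no formal charges. Its ring runs O1, O3, C5, C9, C4 and back to O1. Two bonds stand there that the left-hand side lacks: C5-C9 forms, and O1-C4 forms. C5-O3 drops to a single bond, and C9-C4 drops to a single bond. In both members the changed group stands directly on C4, one of the atoms whose bonds change: on the left-hand side on an alkene carbon, on the right-hand side on the ring carbon bonded to O1 and C9.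

Gas phase and electronic energy are common to the four reaction energies; at neither level is a structure relaxed again: reactants and products stand as optimised at B3LYP-D3(BJ)/def2-SVP; a reaction energy is, for both members, the difference between the separate, relaxed molecules of the two sides, left-hand side subtracted from right-hand side; which member has the lower, that is the more negative, reaction energy is said only for differences above 1.0 kcal/mol. At B3LYP/def2-SVP the dimethylcarbamoyl member shows a reaction energy of -64.2 kcal/mol, the 4-bromophenyl member one of -61.2 kcal/mol; the dimethylcarbamoyl member's reaction energy is the lower of the two, by 3.0 kcal/mol. At B3LYP-D3(BJ)/def2-SVP the reaction energy of the dimethylcarbamoyl member is -68.8 kcal/mol and that of the 4-bromophenyl member -65.7 kcal/mol, so that the dimethylcarbamoyl member lies 3.1 kcal/mol lower. Run the 4-bromophenyl member's reaction forwards and the dimethylcarbamoyl member's backwards, on paper: the energy of that exchange is the 4-bromophenyl member's reaction energy less the dimethylcarbamoyl member's. The dimethylcarbamoyl member's reaction energy shifts by -4.6 kcal/mol between B3LYP/def2-SVP and B3LYP-D3(BJ)/def2-SVP; the 4-bromophenyl member's shifts by -4.5 kcal/mol: the difference goes from +3.0 kcal/mol to +3.1 kcal/mol, a change of 0.1 kcal/mol. From 175 reactions of this class 196 pairs were formed and counted: by size, reaction energies shift by 5.0 kcal/mol in the median and differences change by 0.3 kcal/mol; eight in ten differences change by no more than 0.7 kcal/mol; ranking is possible at B3LYP/def2-SVP for 127 pairs: at B3LYP-D3(BJ)/def2-SVP the ranking comes out the same in 123, opposite in none, too close to call in 4; this pair is part of that count. If a further pair from the class is to be judged, the difference at B3LYP/def2-SVP is kept as the estimate at B3LYP-D3(BJ)/def2-SVP, with 0.7 kcal/mol either way covering eight cases out of ten; in 123 of the 127 ranked pairs the lower member stays the same; single reaction energies are shifted at least twice as much, 5.0 kcal/mol against 0.3 kcal/mol in the median; the accuracy of either level is not what these counts test. The rule, applied to this pair, misses by 0.1 kcal/mol, within the 0.7 kcal/mol allowed; the dimethylcarbamoyl member stays the lower member, at B3LYP/def2-SVP and at B3LYP-D3(BJ)/def2-SVP.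

How often such an estimate holds was counted on some computed cases of the class; for further cases it may hold less often.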